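Put yourself in the forecaster's seat. What lay in view? Only the drawn structures, the bonds that change, and the question asked; no number of the calculation. The reactant is `N/C=C(\N)N=O` and the product is `NC([C-]=[NH2+])N=O`, and with labels the step reads `N/[C:1]([N:2]=O)=[CH:6]\[NH2:8]>>N[CH:1]([N:2]=O)[C-:6]=[NH2+:8]`.

What can you read off the drawing yourself? H6 sits on C6 in the reactant and on C1 in the product. C1 and C6 are neighbours, joined by a double bond in the reactant and by a single bond in the product, while the C6-N8 bond goes from single to double. C1 carries an amino group and the nitroso group, C6 carries the amino nitrogen N8. In the product C6 bears a formal negative charge and N8 a formal positive one. The three atoms C1, C6 and H6 form the ring of the transition state.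

Now the reasoning. The forecaster thought that the step turns an alkene into a carbene and should cost a great deal of energy. It reasoned that a transition state on such a climb should look like the product, and so it expected a late one. The forecaster pictured H6 bridging the two carbons, and it expected both partial bonds to be stretched. It reasoned that the bridge should lie closer to C1 than to C6, so that the forming bond would be the shorter one. For the barrier, the forecaster thought of what alkene-to-carbene hydrogen shifts usually demand, and it expected the amino group on C6 to take something off by stabilising the emerging carbene centre.

On to the calculation, geometry first. Where does H6 stand at the saddle point? The optimised structure has C1-H6 at 1.31 Å at the transition state. The forecast of 1.28 Å for C1-H6 came out 0.03 Å too short, which counts as a hit. For the other side of the bridge, the starting value is C6-H6 at 1.09 Å at the reactant end of the path. At the top of the path you find C6-H6 at 1.40 Å at the transition state. As to this distance, the forecast of 1.36 Å for C6-H6 came out 0.04 Å too short, which counts as a hit.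

How far have the two bonds come? A word on definitions: bond orders are Wiberg bond orders in the IAO basis and charges are IAO charges, at B3LYP-D3(BJ)/def2-SVP. By that count, C1-H6 has made 51% of its change in bond order at the transition state, and C6-H6 has made 63% of its change in bond order. On average the two forming and breaking bonds stand at 57% of their change in bond order. That brings you to the position of the saddle point along the path: the blind forecast that the transition state would be late does not hold: the transition state is central.

How high is it? The convention comes before the number: the level is ωB97M-V/def2-TZVP//B3LYP-D3(BJ)/def2-SVP in the gas phase and the energies are given in electronic energy, unless something else is named; a barrier is counted from the minimum at the reactant end of the path. The climb comes out as a barrier of 65.6 kcal/mol in electronic energy above the minimum at the reactant end of the path at ωB97M-V/def2-TZVP//B3LYP-D3(BJ)/def2-SVP in the gas phase. The blind forecast of 62.0 kcal/mol for the barrier in electronic energy above the minimum at the reactant end of the path at ωB97M-V/def2-TZVP//B3LYP-D3(BJ)/def2-SVP in the gas phase came out 3.6 kcal/mol too low.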